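Take the step as drawn and look at what sits around its reacting atoms: `C/[C:6](=[N:9]\C1CC1)[N-:4][N+:3]#[C:7]c1c(F)c(F)c(F)c(F)c1F>>C[c:6]1[n:9](C2CC2)[c:7](-c2c(F)c(F)c(F)c(F)c2F)[n:3][n:4]1`. As drawn, from left to right, this step is a ring closure of an N-imidoyl nitrile imine to a 4H-1,2,4-triazole.

What do you see at C7? It carries a pentafluorophenyl group, and a triple bond joins it to N3. N3 bears the formal positive charge, and its neighbour N4 bears the formal negative charge. Where does the chain go from N4? It runs to C6, which carries a methyl group and is joined by a double bond to N9. And what sits on N9? A cyclopropyl group. Count along the chain from C7 through N3, N4 and C6 to N9 and you have five atoms, with a carbon at one end and a nitrogen at the other.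

Which bond must form? C7-N9 is the one new bond, and it joins those two ends into a five-membered ring. What becomes of the bonds along the chain? C7-N3, triple in the reactant, is drawn double in the product. C6-N9 drops to a single bond, and N4-C6 rises to a double bond. What about the formal charges on N3 and N4? You will find both gone in the product. N9 now carries C6, C7 and the cyclopropyl group, and N3 and N4 are neighbours in the new ring.

Measured from the reactant at its lowest located minimum, the two barriers share one level, B3LYP-D3(BJ)/def2-SVP in the gas phase, which also gave geometries and harmonic frequencies; in this class one molecule passes through the saddle point. Zero-point energy is what a molecule's vibrations keep at absolute zero; a barrier takes in its change from starting point to saddle point. A barrier of 4.5 kcal/mol with zero-point energy stands beside this step's electronic barrier of 4.7 kcal/mol: the correction is -0.2 kcal/mol. Counted over 65 of the class's steps, the correction has a median of -0.5 kcal/mol; the middle four fifths reach from -0.6 kcal/mol to -0.4 kcal/mol; the step told here lies over that range. An estimate for a further step of the class: its electronic barrier with 0.5 kcal/mol taken off, give or take 0.1 kcal/mol; at least four counted steps in five bear that out. Here: 4.7 kcal/mol less 0.5 kcal/mol leaves 4.2 kcal/mol, against 4.5 kcal/mol computed: 0.3 kcal/mol apart, outside the margin.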